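Start with the frontier orbitals of the two molecules in `c1csc([C:2]#[CH:5])c1.C[B:8](Cl)[Cl:7]>>C[B:8](Cl)/[C:2](c1cccs1)=[CH:5]\[Cl:7]`, where partner A is `[CH:5]#[C:2]c1cccs1`, which bears C2 and C5, and partner B is `C[B:8](Cl)[Cl:7]`, which bears Cl7 and B8. On the filled side, the calculation places the HOMO of partner A at -6.3 eV at B3LYP-D3(BJ)/def2-SVP and the HOMO of partner B at -8.4 eV at B3LYP-D3(BJ)/def2-SVP. The empty side has the LUMO of partner A at -1.3 eV at B3LYP-D3(BJ)/def2-SVP and the LUMO of partner B at -1.1 eV at B3LYP-D3(BJ)/def2-SVP. Which filled orbital sits closest to which empty one? The gap from the HOMO of partner B to the LUMO of partner A at B3LYP-D3(BJ)/def2-SVP, 7.2 eV, is larger than the gap from the HOMO of partner A to the LUMO of partner B at B3LYP-D3(BJ)/def2-SVP, 5.1 eV.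

As drawn, from left to right, this step is a haloboration of an alkyne, boron and the halogen adding to one side over four centres.

Now the drawing. C2 carries the five-membered sulfur ring, and C5, at the open end of the alkyne, carries a hydrogen. Boron carries a methyl group and two chlorines, and one of those chlorines, Cl7, has to travel to C5. Two bonds form, C2-B8 and C5-Cl7, and one breaks, B8-Cl7. The triple bond C2-C5 is drawn double in the product. Boron has three groups on it in partner B and three in the product: the methyl group, the remaining chlorine and now C2.

That leaves several questions. At the saddle point, how long are these three bonds? How far has each one come? Which partner gives up electrons, what does bending each partner cost, and how high is the climb?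

The charges are IAO charges and the bond orders are of Wiberg's kind, in the IAO basis, at B3LYP-D3(BJ)/def2-SVP. The optimised structure has 1.75 Å for C2-B8 and 2.41 Å for C5-Cl7 and 1.96 Å for B8-Cl7 at the transition state. The path begins with B8-Cl7 at 1.77 Å at the reactant end of the path. At its other end stand C2-B8 at 1.58 Å at the product end of the path and C5-Cl7 at 1.75 Å.

How far has each bond come? C2-B8 has covered 62% of the way to its product bond order at the transition state, and C5-Cl7 has covered 25% of the way to its product bond order. B8-Cl7 has covered 36% of the way to its product bond order. At the transition state, C5-Cl7 is less advanced than C2-B8, and at the transition state, B8-Cl7 is less advanced than C2-B8. Along the path C5-Cl7 and B8-Cl7 change together. On average the three forming and breaking bonds stand at 41% of their change in bond order at the transition state, and the saddle point is central. The path runs in one stage. The saddle point carries a single imaginary frequency of 267i cm-1, and of the stretching of the three forming and breaking bonds in the imaginary mode, C5-Cl7 makes up 56%.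

Which partner pays out electrons on the way up? Partner A has given up 0.27 e of charge at the transition state, and partner B has taken up 0.27 e of charge at the transition state.

Energies come next. The level is ωB97M-V/def2-TZVP//B3LYP-D3(BJ)/def2-SVP in the gas phase, the energies are given in free energy (low modes after Grimme, 1 atm) and a barrier is counted from the complex of the two partners, unless something else is named. What does it cost to bend each partner into shape? The electronic distortion energy of partner B at B3LYP-D3(BJ)/def2-SVP in the gas phase, 27.3 kcal/mol, is larger than that of partner A, 14.7 kcal/mol. Once bent, the two partners meet with an electronic interaction energy of -25.8 kcal/mol between the two distorted partners at the transition state at B3LYP-D3(BJ)/def2-SVP in the gas phase.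

How high is the climb? The calculation gives a 26.7 kcal/mol barrier above the complex of the two partners, in free energy (low modes after Grimme, 1 atm) at ωB97M-V/def2-TZVP//B3LYP-D3(BJ)/def2-SVP in the gas phase. What does a continuum around the molecules do to the climb? The barrier, counted from the separated molecules, falls by 1.1 kcal/mol on the way from the gas phase into the SMD (solvation model based on density) continuum model of acetonitrile, at B3LYP-D3(BJ)/def2-SVP, in electronic energy. The barrier, counted from the separated molecules, moves by 0.2 kcal/mol on the way from the gas phase into the SMD (solvation model based on density) continuum model of toluene, at B3LYP-D3(BJ)/def2-SVP, in electronic energy: the two values count as about the same.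

And where does the step end? It ends with a reaction energy of -5.3 kcal/mol between the minima at the two ends of the path, in free energy (low modes after Grimme, 1 atm) at ωB97M-V/def2-TZVP//B3LYP-D3(BJ)/def2-SVP in the gas phase.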